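`C[N+:9]([B-:4](F)(F)[CH2:1][CH:6]=[CH2:7])=[CH2:8]`

Two fluorines and an allyl group sit on B4, and B4 is also bonded to N9, which carries a methyl group and a double bond to the methylene carbon C8. The reaction as drawn is `C[N+:9]([B-:4](F)(F)[CH2:1][CH:6]=[CH2:7])=[CH2:8]>>C[N:9]([B:4](F)F)[CH2:8][CH2:7][CH:6]=[CH2:1]`. As drawn, from left to right, this step is a transfer of the allyl group from boron to the imine carbon within the adduct of an allylborane with an imine, over a ring of six, giving an aminoborane. In the reactant, B4 bears a formal negative charge and N9 a formal positive one. The allyl group is joined to boron through its methylene carbon C1; C6 is its inner carbon, and C7 is the terminal methylene of its double bond. The bond C7-C8 forms between that terminal carbon and the imine carbon, and C1-B4 breaks. C7-C6 drops to a single bond, C6-C1 rises to a double bond, and N9-C8 drops to a single bond. In the product, which has no formal charges, B4 bears the two fluorines and N9, and the new carbon chain on N9 ends in the methylene C1. On geometries from B3LYP-D3(BJ)/def2-SVP throughout: electronic energies in the gas phase, with barriers from the reactant at its lowest located minimum. This step's numbers are for its boat transition state. +1.2 kcal/mol: by so much this step's barrier moves from M06-2X/def2-TZVP, 13.9 kcal/mol, to ωB97M-V/def2-TZVP, 15.1 kcal/mol. The 192 steps of its class computed alike show +0.9 kcal/mol in the median for that change, eight of ten between +0.5 kcal/mol and +1.2 kcal/mol: this step lies at the upper edge of that span. For a next step of this class computed alike, add the class's median to its barrier at M06-2X/def2-TZVP and allow 0.4 kcal/mol either way for the barrier at ωB97M-V/def2-TZVP: eight of ten or more of the steps counted came within the allowance. With nothing added this step's barriers at M06-2X/def2-TZVP and at ωB97M-V/def2-TZVP lie 1.2 kcal/mol apart; counting the median in, the sum is 14.8 kcal/mol, the distance 0.3 kcal/mol: within the allowance. This step is one of the 192 steps counted.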